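`COC[C:8](=[O:4])[C@H:6](C)[Si:5](C)(C)C>>COC/[C:8]([O:4][Si:5](C)(C)C)=[CH:6]\C`

`C[C@H:6]([C:8](CC#N)=[O:4])[Si:5](C)(C)C>>C/[CH:6]=[C:8](\CC#N)[O:4][Si:5](C)(C)C`

Read from left to right, both reactions drawn here are of one class: each is a 1,3-shift of a silyl group from carbon to oxygen.

The single change between the two structures is the group on C8: the methoxymethyl member carries a methoxymethyl group there, the cyanomethyl member a cyanomethyl group. In each case a methylene carbon is bonded to C8, and that methylene bears a methoxy group in the methoxymethyl member and a cyano group in the cyanomethyl member. Everything else is common to the two. Each reactant is a ketone with its carbonyl carbon at C8 and its oxygen at O4. On the other side of C8 stands C6, a stereocentre that bears one hydrogen, a methyl group and the trimethylsilyl group, whose silicon is Si5. In both reactions Si5-O4 forms and Si5-C6 breaks, while C6-C8 rises to a double bond and C8-O4 drops to a single bond. The varied group sits directly on an atom of the reacting chain: C8 stands between O4 and C6 and belongs to neither the forming bond nor the breaking bond, and both of its bonds in that chain change order. Each product is a silyl enol ether: the trimethylsilyl group sits on O4, and C6, bearing one hydrogen and the methyl group, is doubly bonded to C8, which keeps the varied group.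

Electronic energy and the gas phase hold for every barrier here; a gap is called only where it is larger than 1.0 kcal/mol; both levels are asked on one set of geometries, optimised at B3LYP-D3(BJ)/def2-SVP; for either member a barrier is the height above the reactant at its lowest located minimum.

At B3LYP/def2-SVP the calculation gives 32.6 kcal/mol for the methoxymethyl member and 33.5 kcal/mol for the cyanomethyl member; with 0.9 kcal/mol between the two, the barriers are too close to call.

At B3LYP-D3(BJ)/def2-SVP the barrier is 33.5 kcal/mol for the methoxymethyl member and 34.9 kcal/mol for the cyanomethyl member, a gap of 1.4 kcal/mol with the methoxymethyl member as the lower.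

The barriers move by +0.9 kcal/mol for the methoxymethyl member and by +1.4 kcal/mol for the cyanomethyl member between B3LYP/def2-SVP and B3LYP-D3(BJ)/def2-SVP; the gap, the cyanomethyl member's barrier less the methoxymethyl member's, goes from +0.9 kcal/mol to +1.4 kcal/mol: a move of 0.5 kcal/mol.

Among 196 counted pairs that 185 reactions of the class form, the same change of level moves a barrier by 0.7 kcal/mol in the median and a pair's gap by 0.5 kcal/mol, sizes without sign; eight of ten gaps move by 1.2 kcal/mol or less; the order that is called at B3LYP/def2-SVP, in 139 pairs, stands at B3LYP-D3(BJ)/def2-SVP in 109, is turned round in 2 and is too close to call in 28; this pair is among those counted.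

Turning to a further pair of the class, the gap at B3LYP-D3(BJ)/def2-SVP is estimated as the gap at B3LYP/def2-SVP, plus or minus 1.2 kcal/mol in eight cases of ten; the barriers themselves move somewhat further: 0.7 kcal/mol in the median against 0.5 kcal/mol, less than twice as far; how true either level is lies outside these numbers.

This pair's gap moves by 0.5 kcal/mol, within the 1.2 kcal/mol that eight of ten keep; the order of the two is too close to call at B3LYP/def2-SVP and called at B3LYP-D3(BJ)/def2-SVP, with the methoxymethyl member the lower.

How often such an estimate holds was counted on some computed cases of the class; for further cases it may hold less often.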